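`C[C:7]([O:6][C@@H:4](c1ccco1)[CH:1]=[CH2:3])=[CH2:9]>>C[C:7](=[O:6])[CH2:9][CH2:3]/[CH:1]=[CH:4]\c1ccco1`

`C[C:7]([O:6][C@@H:4](C1CCC1)[CH:1]=[CH2:3])=[CH2:9]>>C[C:7](=[O:6])[CH2:9][CH2:3]/[CH:1]=[CH:4]\C1CCC1`

Taken from left to right as drawn, the one reaction is a Claisen-type [3,3]-sigmatropic rearrangement of an allyl vinyl or allyl aryl ether, sulfide or amine and so is the other.

The one change: C4 carries a 2-furyl group in the 2-furyl member and a cyclobutyl group in the cyclobutyl member. Left-hand side of each: an ether, with O6 bridging C4 and C7. C4 also holds C1, and C1 is double-bonded to the terminal methylene C3; C7 holds a methyl group and is double-bonded to the terminal methylene C9. Right-hand side of each: an open-chain ketone, with O6 on C7 alone as the carbonyl oxygen, and a chain of C7, C9, C3, C1 and C4 in that order. The bond changes are the same for both members. New on the right is the C9-C3 bond; O6-C4 breaks. C7-O6 rises to a double bond, and so does C4-C1. C9-C7 drops to a single bond, and so does C1-C3. The changed group sits directly on C4 on both sides: on the left C4 is the carbon that loses O6, and on the right it is the alkene carbon at the end of the chain.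

Gas phase and electronic energy are common to the four reaction energies; at neither level is a structure relaxed again: reactants and products stand as optimised at B3LYP-D3(BJ)/def2-SVP; either member's reaction energy is a difference between the reactant and the product, each at its lowest located minimum: right-hand side less left-hand side; lower means more negative or less positive, and a lower member is named only where the two differ by more than 1.0 kcal/mol.

For the reaction energy at B3LYP-D3(BJ)/def2-SVP the calculation returns -27.0 kcal/mol for the 2-furyl member and -20.4 kcal/mol for the cyclobutyl member, so that the 2-furyl member lies 6.6 kcal/mol lower.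

The reaction energies at ωB97M-V/def2-TZVP are -24.1 kcal/mol (the 2-furyl member) and -19.4 kcal/mol (the cyclobutyl member): the 2-furyl member is lower in reaction energy by 4.7 kcal/mol.

The difference, the cyclobutyl member's reaction energy less the 2-furyl member's, is itself a reaction energy: that of a formal exchange, the cyclobutyl member's reaction run forwards and the 2-furyl member's run backwards.

The 2-furyl member's reaction energy shifts by +2.9 kcal/mol between B3LYP-D3(BJ)/def2-SVP and ωB97M-V/def2-TZVP; the cyclobutyl member's shifts by +1.0 kcal/mol; the difference reads +6.6 kcal/mol at B3LYP-D3(BJ)/def2-SVP and +4.7 kcal/mol at ωB97M-V/def2-TZVP and so changes by 1.9 kcal/mol.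

From 1,490 reactions of this class 1,459 pairs were formed and counted: 0.7 kcal/mol is the median size of a difference's change, 1.1 kcal/mol that of a reaction energy's shift; in eight pairs out of ten the change is 1.5 kcal/mol or less; a lower member can be named at B3LYP-D3(BJ)/def2-SVP in 1,071 pairs: at ωB97M-V/def2-TZVP the same member is lower in 929, the other in 1, and the call is too close in 141; this pair is part of that count.

On a further pair from this class, no correction is applied: the difference at B3LYP-D3(BJ)/def2-SVP is taken over at ωB97M-V/def2-TZVP, and eight times out of ten that misses by 1.5 kcal/mol or less; in 929 of the 1,071 ranked pairs the lower member stays the same; the 0.7 kcal/mol of a difference compares with 1.1 kcal/mol for a reaction energy on its own: larger, though not double; what is measured is the change of level, not the error of either level.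

This pair: a change of 1.9 kcal/mol in the difference, outside the 1.5 kcal/mol that covers eight pairs in ten; at B3LYP-D3(BJ)/def2-SVP as at ωB97M-V/def2-TZVP, the lower reaction energy belongs to the 2-furyl member.

How often such an estimate holds was counted on some computed cases of the class; for further cases it may hold less often.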